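In `C1CCC([C@@H:7]([C:5]#[CH:2])[O:9][CH:1]=[CH2:3])C1>>C1CCC([CH:7]=[C:5]=[CH:2][CH2:3][CH:1]=[O:9])C1` one bond has to be made and one has to be broken: C3-C2 forms and O9-C7 breaks. The step drawn here, read from left to right, is a propargyl Claisen-type [3,3]-sigmatropic rearrangement to an allene.

What is the starting molecule? The reactant, `[CH:2]#[C:5][C@@H:7]([O:9][CH:1]=[CH2:3])C1CCCC1`, is an ether. On one side O9 carries C1, a vinyl carbon that bears one hydrogen and is joined by a double bond to the methylene end C3. On the other side O9 carries C7, a stereocentre that also bears one hydrogen, a cyclopentane ring and the alkyne carbon C5. C5 is triply bonded to C2, the terminal alkyne carbon with its one hydrogen. The ring on C7 has five carbons, and none of its bonds changes between the two drawn structures.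

Which atoms does the new bond join? C3 and C2 are the two ends of the chain C3, C1, O9, C7, C5, C2. At the saddle point the reacting atoms form a ring of six atoms.

What becomes of the other bonds of that chain? C1-O9 rises to a double bond and C3-C1 drops to a single bond. C7-C5 rises to a double bond and C5-C2 drops to a double bond.

What is new in the product, `[O:9]=[CH:1][CH2:3][CH:2]=[C:5]=[CH:7]C1CCCC1`? C1 is now an aldehyde carbon, bearing O9, one hydrogen and C3. C3 is a methylene group between C1 and C2. C7, C5 and C2 make up the allene, with the cyclopentane ring and one hydrogen on C7 and one hydrogen on C2.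

On geometries from B3LYP-D3(BJ)/def2-SVP throughout: electronic energies in the gas phase, with barriers from the reactant at its lowest located minimum. Between B3LYP-D3(BJ)/def2-SVP and B3LYP-D3(BJ)/def2-TZVP this step's barrier moves by -1.4 kcal/mol: from 27.2 kcal/mol to 25.8 kcal/mol. The 112 steps of its class computed alike show -1.1 kcal/mol in the median for that change, eight of ten between -1.8 kcal/mol and +0.3 kcal/mol: this step lies inside that span. A next step of this class computed alike: its barrier at B3LYP-D3(BJ)/def2-SVP plus the class's median, give or take 1.4 kcal/mol, is what to expect at B3LYP-D3(BJ)/def2-TZVP: it held in eight of ten or more of these steps. For this step the sum is 26.1 kcal/mol and the barrier at B3LYP-D3(BJ)/def2-TZVP 25.8 kcal/mol: 0.3 kcal/mol apart, within the allowance; taken as it is, the barrier at B3LYP-D3(BJ)/def2-SVP misses that at B3LYP-D3(BJ)/def2-TZVP by 1.4 kcal/mol; this step is one of the 112 steps counted.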